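Which bonds does the step from this alkyne and this sulfenic acid to the vinyl sulfoxide form and break?

In `c1ccc(CC[C:4]#[CH:8])cc1`, C8 is the alkyne end and carries one hydrogen, while C4 carries a chain of two methylene groups that ends in a phenyl ring. In `C[S:7][OH:3]`, S7 carries a methyl group and O3, and O3 carries H3. The product is `C[S@:7](/[CH:8]=[CH:4]/CCc1ccccc1)=[O:3]`.

The step drawn here, read from left to right, is a syn addition of a sulfenic acid to an alkyne over five centres, giving the vinyl sulfoxide.

Two bonds are new on the product side, C4-H3 and C8-S7, and one is gone, O3-H3: H3 passes from O3 to C4. C4-C8 is triple in the alkyne and drawn double in the product. There, C8 carries S7 and one hydrogen, and C4 carries the former H3 and the chain, which gives each of the two carbons one hydrogen. As drawn, S7 and the chain stand on opposite sides of C4-C8, and H3 stands on the same side as S7. O3 has no hydrogen left in the product. The sulfur-oxygen link is drawn single in the acid and double in the sulfoxide. S7 carries the methyl group, O3 and C8 there, and it is drawn with a defined configuration.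

The energies are electronic, in the gas phase; the geometries come from B3LYP-D3(BJ)/def2-SVP and stay the same at both levels; reaction energies are differences between the separate, relaxed molecules of the two sides. From B3LYP-D3(BJ)/def2-SVP to ωB97M-V/def2-TZVP this step's reaction energy goes from -26.4 kcal/mol to -30.8 kcal/mol; that is a shift of -4.4 kcal/mol. Within the class, over 289 counted steps, shifts run from -5.1 kcal/mol to -2.8 kcal/mol in eight cases of ten, with a median of -4.4 kcal/mol; this step, one of those counted, lies inside that span. On a further step of the class, the reaction energy at ωB97M-V/def2-TZVP is estimated as the one at B3LYP-D3(BJ)/def2-SVP less 4.4 kcal/mol; 1.6 kcal/mol is the margin (how far that span reaches from its median); the margin tells how well the one level can stand in for the other in this class, not how accurate either is. Worked on this step, -26.4 kcal/mol less 4.4 kcal/mol makes -30.8 kcal/mol: the value at ωB97M-V/def2-TZVP, to the tenth.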